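Look at the step as drawn: `O=[N+]([O-])c1ccc([C:4]([CH2:2][CH2:8][CH:9]=[CH2:3])=[CH2:5])cc1>>O=[N+]([O-])c1ccc([C:4](=[CH2:2])[CH2:5][CH2:3][CH:9]=[CH2:8])cc1`. What sits on the reacting atoms? C4 carries the para-nitrophenyl ring, a double bond to the methylene end C5 and a single bond to C2. C2 is joined to C8, C8 to C9, and C9 has a double bond to the methylene end C3. Hydrogen is all you find on C2, C8, C9, C3 and C5.

Which bonds must change? C3-C5 forms and C8-C2 breaks. C9-C8 and C2-C4 each rise to a double bond, while C3-C9 and C4-C5 each drop to a single bond.

As drawn, from left to right, this step is a Cope rearrangement. The molecules on the two sides of this step are the same, though atoms have changed places: the step is degenerate.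

What would you expect from the structures alone? The forecaster reasoned that the aryl group would sit at the equivalent position on both sides, and it expected the two ends to lie level in energy. The forecaster pictured partial radical character on C4 at the saddle point. It reasoned that the conjugating aryl ring should ease that character. The forecaster argued that the nitro group would add slightly to this effect. It concluded that the barrier should lie below that of the parent hexadiene.

Now to the calculated path. At the saddle point, C5, C4, C2, C8, C9 and C3 form a ring of six atoms, lying roughly as in the chair form of cyclohexane. How high is it? To fix the terms, unless something else is named, an energy here is an electronic energy at ωB97M-V/def2-TZVP on geometries from B3LYP-D3(BJ)/def2-SVP in the gas phase and a barrier is counted from the reactant at its lowest located minimum. The calculation gives a 36.2 kcal/mol barrier at ωB97M-V/def2-TZVP//B3LYP-D3(BJ)/def2-SVP in the gas phase, in electronic energy, above the reactant at its lowest located minimum. On the height of this climb, the blind forecast of 27.5 kcal/mol for the barrier in electronic energy above the reactant at its lowest located minimum at ωB97M-V/def2-TZVP//B3LYP-D3(BJ)/def2-SVP in the gas phase lies 8.7 kcal/mol under the calculated value.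

Does that number stay put when you change the level of theory? Here are the four side by side. The barrier in electronic energy above the reactant at its lowest located minimum in the gas phase, always with the saddle point and the minima on both sides as optimised at B3LYP-D3(BJ)/def2-SVP, comes to 28.5 kcal/mol at B3LYP-D3(BJ)/def2-SVP, 27.9 kcal/mol at B3LYP-D3(BJ)/6-31G(d), 32.6 kcal/mol at M06-2X/6-311+G(d,p) and 36.2 kcal/mol at ωB97M-V/def2-TZVP.

How far does each shift go from the geometry's own level? Take the two in turn. In electronic energy in the gas phase, the change from B3LYP-D3(BJ)/def2-SVP to B3LYP-D3(BJ)/6-31G(d)//B3LYP-D3(BJ)/def2-SVP moves the barrier, counted from the reactant at its lowest located minimum, by 0.6 kcal/mol: the two values count as about the same. Next, in electronic energy in the gas phase, the change from B3LYP-D3(BJ)/def2-SVP to M06-2X/6-311+G(d,p)//B3LYP-D3(BJ)/def2-SVP raises the barrier, counted from the reactant at its lowest located minimum, by 4.1 kcal/mol.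

Where does the step lead? The path ends at a reaction energy of 0.0 kcal/mol at ωB97M-V/def2-TZVP//B3LYP-D3(BJ)/def2-SVP in the gas phase, in electronic energy, between the minima at the two ends of the path. The geometry's own level has a reaction energy of 0.0 kcal/mol at B3LYP-D3(BJ)/def2-SVP in the gas phase, in electronic energy, between the minima at the two ends of the path. The calculation also holds a reaction energy of -0.1 kcal/mol at ωB97M-V/def2-TZVP//B3LYP-D3(BJ)/def2-SVP in the gas phase, in electronic energy, between the reactant and the product, each at its lowest located minimum. The blind forecast of 0.0 kcal/mol for the reaction energy in electronic energy between the reactant and the product, each at its lowest located minimum at ωB97M-V/def2-TZVP//B3LYP-D3(BJ)/def2-SVP in the gas phase lies 0.1 kcal/mol over the calculated value and counts as a hit.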